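The forecaster judged the first reactant to be a linear dipole with carbon at one end and sulfur at the other. The reaction as drawn is `COC(=O)C[C:4]#[N+:8][S-:2].C[C:3](CC#N)=[CH2:9]>>COC(=O)C[C:4]1=[N:8][S:2][C@@:3](C)(CC#N)[CH2:9]1`. As drawn, from left to right, this step is a 1,3-dipolar cycloaddition of a nitrile sulfide to an alkene. Partner A is `COC(=O)C[C:4]#[N+:8][S-:2]`, which bears S2, C4 and N8, and partner B is `[CH2:9]=[C:3](C)CC#N`, which bears C3 and C9.

In partner A, S2 carries a formal negative charge and N8 a formal positive charge, and the ester group stands on the methylene attached to C4. In partner B, C9 is the terminal methylene end, and C3 is the internal alkene carbon, which bears a methyl group and a cyanomethyl group. The product holds a five-membered ring. Two bonds form: C4-C9 joins the dipole carbon to the methylene end, and S2-C3 joins sulfur to the internal carbon. As drawn, C4-N8 goes from triple to double, and C9-C3 drops to a single bond. The ester and cyano groups stay outside the ring, and C3 ends up with four different substituents: S2, C9, the methyl group and the cyanomethyl group.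

The forecaster reasoned that so reactive and short-lived a dipole would need only a modest electronic climb. It expected the entropy lost on bringing two molecules together to add to the barrier in free energy. The forecaster reasoned that turning two pi bonds into two sigma bonds would make the step strongly exergonic. It inferred from this an early transition state, with both forming bonds still long. The forecaster reasoned that sulfur as a third-row atom would form an intrinsically long bond. It expected the two groups on C3 to keep S2-C3 longer still.

The structures alone go no further, and the path itself is the next matter. In the calculation, the path runs in one stage, and the transition state carries a single imaginary frequency of 360i cm-1. Of the stretching of the two forming bonds in the imaginary mode, C4-C9 makes up 80%.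

How long are the two forming bonds at that point? The optimised structure has C4-C9 measuring 2.20 Å at the transition state, and the forecast of 2.20 Å for C4-C9 was exactly right, which counts as a hit. On the sulfur side, the same structure shows S2-C3 measuring 2.87 Å. The forecast of 2.60 Å for S2-C3 was 0.27 Å too short. The ring of the product closes with C4-C9 measuring 1.52 Å at the product end of the path and S2-C3 measuring 1.88 Å.

Distances give one view of the transition state, and the electrons give another. By bond order is meant the Wiberg bond order in the IAO basis, by charge the IAO charge, at B3LYP-D3(BJ)/def2-SVP. The two new bonds show a bond order of 0.29 for C4-C9 at the transition state and a bond order of 0.21 for S2-C3. The nitrile and alkene bonds of the starting molecules show a bond order of 2.19 for C4-N8 and a bond order of 1.63 for C9-C3. Expressed as progress, C4-C9 stands at 29% of its change in bond order, and S2-C3 stands at 23% of its change in bond order. The two forming bonds have made 26% of their change in bond order on average, with a synchronicity of 0.88 at the transition state. On the place of this structure along the path, the blind forecast that the transition state would be early holds: this is an early transition state.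

What remains is the energy of the step. The level is ωB97M-V/def2-TZVP//B3LYP-D3(BJ)/def2-SVP in the gas phase and the energies are given in free energy (harmonic, 1 atm), unless something else is named; a barrier is counted from the separated molecules. The first part of the account concerns the deformation of the two molecules and the attraction between them. The 14.1 kcal/mol of electronic energy to distort partner A, the 6.6 kcal/mol of electronic energy to distort partner B and the electronic interaction energy of -17.0 kcal/mol between them add up to the barrier of 3.7 kcal/mol in electronic energy above the separated molecules at B3LYP-D3(BJ)/def2-SVP in the gas phase. Of the two deformations, the electronic distortion energy of partner B at B3LYP-D3(BJ)/def2-SVP in the gas phase, 6.6 kcal/mol, is smaller than that of partner A, 14.1 kcal/mol. For the step as a whole, the calculation yields a -37.6 kcal/mol reaction energy in free energy (harmonic, 1 atm) between the separate, relaxed molecules of the two sides at ωB97M-V/def2-TZVP//B3LYP-D3(BJ)/def2-SVP in the gas phase. Reaching the transition state means crossing a barrier in free energy (harmonic, 1 atm) above the separated molecules at ωB97M-V/def2-TZVP//B3LYP-D3(BJ)/def2-SVP in the gas phase that comes to 23.1 kcal/mol. The blind forecast of 23.0 kcal/mol for the barrier in free energy (harmonic, 1 atm) above the separated molecules at ωB97M-V/def2-TZVP//B3LYP-D3(BJ)/def2-SVP in the gas phase was 0.1 kcal/mol too low, which counts as a hit.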